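`CC/[N:1]=[N+:9](\C)[N-:7]C(C)=O.C[CH:8]=[CH2:2]>>CC[N:1]1[N:9](C)[N:7](C(C)=O)[C@@H:8](C)[CH2:2]1`

`CC(=O)[N-:7]/[N+:9](C)=[N:1]/C(F)(F)F.C[CH:8]=[CH2:2]>>CC(=O)[N:7]1[N:9](C)[N:1](C(F)(F)F)[CH2:2][C@@H:8]1C`

The two reactions shown share their class: either one, taken from left to right as drawn, is a 1,3-dipolar cycloaddition of an azimine to an alkene.

The same alkene, propene, stands on the left-hand side of both the ethyl member and the trifluoromethyl member, and the same kind of partner faces it, a chain of three nitrogens: N1 doubly bonded to N9, N9 carrying a methyl group and a formal plus charge, N7 carrying an acetyl group and a formal minus charge. On the right-hand side of each stands one neutral molecule, a saturated ring of five atoms, three nitrogens and two carbons, running N1, N9, N7, C8, C2 and back to N1. Two bonds form: N1-C2 joins one nitrogen end of the chain to the methylene end of the alkene, and N7-C8 joins the other nitrogen end to the alkene carbon that bears the methyl group. N1-N9 drops to a single bond, C2-C8 drops to a single bond, and the formal charges on N9 and N7 are gone. The one group that is changed sits on N1: ethyl in the ethyl member, trifluoromethyl in the trifluoromethyl member. On the left-hand side that group stands on the end of the chain, on the right-hand side on a ring atom bonded to C2, and on both sides on an atom whose bonds change.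

Two reaction energies within 1.0 kcal/mol of each other are too close to call; otherwise the more negative one is named as the lower; reactants and products keep the structures optimised at B3LYP-D3(BJ)/def2-SVP, at whichever level their energy is computed; gas phase and electronic energy are common to the four reaction energies; both reaction energies are defined alike: the difference between the separate, relaxed molecules of the two sides, with the left-hand side subtracted.

For the reaction energy at B3LYP-D3(BJ)/def2-SVP the calculation returns -49.8 kcal/mol for the ethyl member and -45.9 kcal/mol for the trifluoromethyl member; the two differ by 3.9 kcal/mol, with the ethyl member the lower.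

At ωB97M-V/def2-TZVP, -51.7 kcal/mol is computed as the reaction energy of the ethyl member, -47.4 kcal/mol as that of the trifluoromethyl member; the two differ by 4.3 kcal/mol, with the ethyl member the lower.

The difference, the trifluoromethyl member's reaction energy less the ethyl member's, is itself a reaction energy: that of a formal exchange, the trifluoromethyl member's reaction run forwards and the ethyl member's run backwards.

From B3LYP-D3(BJ)/def2-SVP to ωB97M-V/def2-TZVP, -1.9 kcal/mol is the shift of the ethyl member's reaction energy and -1.5 kcal/mol that of the trifluoromethyl member's: the difference goes from +3.9 kcal/mol to +4.3 kcal/mol, a change of 0.4 kcal/mol.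

For this class the count runs over 289 pairs, which draw on 214 reactions: a pair's difference changes by a median of 0.8 kcal/mol, against 1.4 kcal/mol for a reaction energy alone, both as sizes; in eight pairs out of ten the change is 1.4 kcal/mol or less; for the 224 pairs that can be ranked at B3LYP-D3(BJ)/def2-SVP, the ranking at ωB97M-V/def2-TZVP is the same in 203, reversed in none and too close to call in 21; this pair is part of that count.

For a pair of the class that was not counted, the difference at B3LYP-D3(BJ)/def2-SVP serves as the estimate at ωB97M-V/def2-TZVP, to within 1.4 kcal/mol eight times out of ten; in 203 of the 224 ranked pairs the lower member stays the same; for a single reaction energy the median shift is 1.4 kcal/mol, above the difference's 0.8 kcal/mol yet under two times that; the counts compare one setting with the other and give no verdict on either level.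

The rule, applied to this pair, misses by 0.4 kcal/mol, within the 1.4 kcal/mol allowed; the ethyl member stays the lower member, at B3LYP-D3(BJ)/def2-SVP and at ωB97M-V/def2-TZVP.

How often such an estimate holds was counted on some computed cases of the class; for further cases it may hold less often.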